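`CC(=O)OC[C:7]1=[CH:9][CH:4]=[CH:2][S:6][C:8]1(C)C>>CC(=O)OC[C:7](/[CH:9]=[CH:4]\[CH:2]=[S:6])=[C:8](C)C`

`C[C:8]1(C)[CH:7]=[CH:9][CH:4]=[CH:2][S:6]1>>C[C:8](C)=[CH:7]/[CH:9]=[CH:4]\[CH:2]=[S:6]`

Taken from left to right as drawn, the one reaction is a six-electron ring opening of a 2H-thiopyran, in which the bond from sulfur to the saturated ring carbon breaks, to an open-chain thiocarbonyl compound with a cis middle double bond and so is the other.

One substituent separates the two starting materials: C7 carries an acetoxymethyl group in the acetoxymethyl member and a hydrogen atom in the hydrogen member. The drawing otherwise reads the same for both reactions, so one description serves. On the left-hand side stands a six-membered ring of five carbons and one sulfur. Sulfur S6 is bonded in that ring to C2 and to C8, and C8 is the saturated ring carbon with its two methyl groups. On the right-hand side stands an open chain, with S6 as a thiocarbonyl sulfur at one end and C8 as the dimethyl-substituted alkene carbon at the other. S6-C8 breaks. S6-C2, C8-C7 and C9-C4 each rise to a double bond. C7-C9 and C4-C2 each drop to a single bond. The changed group stands directly on C7 on both sides, so it is on an atom whose bonds change. In the acetoxymethyl member, the methylene carbon of the group is the atom attached to C7, and the ester part hangs from that methylene carbon.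

For both members the reaction energy is taken between the reactant and the product, each at its lowest located minimum, right-hand side less left-hand side; the same structures, those optimised at B3LYP-D3(BJ)/def2-SVP, are used at both levels; neither the kind of energy nor the medium changes: each number is an electronic reaction energy in the gas phase; reaction energies are ranked with their signs, the more negative being the lower, and not ranked at 1.0 kcal/mol or less apart.

At B3LYP/def2-SVP, 13.1 kcal/mol is computed as the reaction energy of the acetoxymethyl member, 6.4 kcal/mol as that of the hydrogen member, so that the hydrogen member lies 6.7 kcal/mol lower.

The reaction energies at B3LYP-D3(BJ)/def2-SVP are 15.9 kcal/mol (the acetoxymethyl member) and 10.9 kcal/mol (the hydrogen member); the two differ by 5.0 kcal/mol, with the hydrogen member the lower.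

The difference, the hydrogen member's reaction energy less the acetoxymethyl member's, is what a formal exchange would cost or give: the hydrogen member's reaction forwards together with the acetoxymethyl member's backwards.

From B3LYP/def2-SVP to B3LYP-D3(BJ)/def2-SVP, +2.8 kcal/mol is the shift of the acetoxymethyl member's reaction energy and +4.5 kcal/mol that of the hydrogen member's; that takes the difference from -6.7 kcal/mol to -5.0 kcal/mol: a change of 1.7 kcal/mol.

Within the class (263 counted pairs from 242 reactions), this change of level shifts a reaction energy by 3.0 kcal/mol and the difference within a pair by 0.3 kcal/mol, median sizes; in eight pairs out of ten the difference changes by at most 1.5 kcal/mol; a lower member can be named at B3LYP/def2-SVP in 220 pairs: at B3LYP-D3(BJ)/def2-SVP the same member is lower in 215, the other in none, and the call is too close in 5; that count includes this pair.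

If the pair is a new one of this class, take the difference as it stands at B3LYP/def2-SVP and use that value at B3LYP-D3(BJ)/def2-SVP: eight pairs out of ten stay within 1.5 kcal/mol; in 215 of the 220 ranked pairs the lower member stays the same; the 0.3 kcal/mol of a difference compares with 3.0 kcal/mol for a reaction energy on its own: at least double; the counts compare one setting with the other and give no verdict on either level.

In this pair the difference changes by 1.7 kcal/mol, outside the rule's 1.5 kcal/mol; the hydrogen member stays the lower member, at B3LYP/def2-SVP and at B3LYP-D3(BJ)/def2-SVP.

How often such an estimate holds was counted on some computed cases of the class; for further cases it may hold less often.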